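Start with what the forecaster could see: two drawn molecules, the product, the list of bonds that change, and the method to be used. What could it not see? Any number from the calculation. Here is the step itself: `O=[C:6]=[NH:3].N=[C:8]=[N:5][NH:1]N>>[H]/N=[C:8]([C:6](=O)[NH2:3])/[N:5]=[N:1]/N`. To fix names, partner A is `[NH:3]=[C:6]=O`, which bears N3 and C6, and partner B is `N=[C:8]=[N:5][NH:1]N`, which bears N1, N5, H1 and C8.

Read the drawing with me. C6-C8 forms between the two molecules. H1 moves across: N1-H1 breaks and N3-H1 forms. The N5-N1 link, drawn single in the starting material, rises to a double bond in the product, while N3-C6 and N5-C8 each drop from a double to a single bond. The reacting atoms form a ring of six atoms at the transition state.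

How did the forecaster get from there to a barrier? It reasoned that the lone pairs of the hydrazine chain would push electron density toward C8. It reasoned that C6 would pull as a strong acceptor. The forecaster thought that bending two linear cumulenes and closing the ring should cost something real. It expected the polar match of the two carbons to bring that cost down, and so it guessed a moderate barrier.

And the geometry? The forecaster reasoned that the polar attack on C6 would run ahead of the hydrogen transfer. It therefore expected the new carbon-carbon contact to be the more developed one. The new bond to H1 was expected to be still stretched. As for the place of the saddle point, the forecaster pictured it midway between reactants and product, neither early nor late.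

Now the optimised structure. Look at the carbon-carbon contact, and you find C6-C8 at 2.02 Å at the transition state, against C6-C8 at 1.55 Å at the product end of the path. The blind forecast of 2.02 Å for C6-C8 at the transition state was exactly right, which counts as a hit.

Where is the hydrogen? The saddle point has N3-H1 at 1.58 Å, and N1-H1 at the transition state, 1.09 Å, is shorter than N3-H1, 1.58 Å. On that distance to the receiving nitrogen, the blind forecast of 1.35 Å for N3-H1 at the transition state was 0.23 Å too short.

Lengths are one measure; bond orders are another. A word on definitions: the bond orders are of Wiberg's kind, in the IAO basis and the charges are IAO charges, at B3LYP-D3(BJ)/def2-SVP. By that measure C6-C8 stands at 40% of its change in bond order at the transition state, while N3-H1 stands at 23% of its change in bond order. The bond that H1 is leaving tells you this: N1-H1 stands at 24% of its change in bond order. Averaged over these bonds, the three forming and breaking bonds have made 29% of their change in bond order on average. What does that say about the place of the saddle point on the path? The blind forecast that the transition state would be central does not hold: this is an early transition state.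

Does charge move between the two molecules? In the calculation partner B has given up 0.20 e of charge at the transition state, and partner A has taken up 0.20 e of charge at the transition state.

That leaves the height. A convention before any energy: what follows is electronic energy at ωB97M-V/def2-TZVP on geometries from B3LYP-D3(BJ)/def2-SVP in the gas phase wherever nothing else is named, with each barrier counted from the separated molecules. You can take the climb apart at the level of the geometry, where the 22.2 kcal/mol of electronic energy to distort partner A, the 24.3 kcal/mol of electronic energy to distort partner B and the electronic interaction energy of -27.6 kcal/mol between them add up to the barrier of 18.9 kcal/mol in electronic energy above the separated molecules at B3LYP-D3(BJ)/def2-SVP in the gas phase. With the energy refined on the same geometry, the calculation arrives at a barrier of 31.5 kcal/mol in electronic energy above the separated molecules at ωB97M-V/def2-TZVP//B3LYP-D3(BJ)/def2-SVP in the gas phase. Set against this value, the blind forecast of 28.0 kcal/mol for the barrier in electronic energy above the separated molecules at ωB97M-V/def2-TZVP//B3LYP-D3(BJ)/def2-SVP in the gas phase was 3.5 kcal/mol too low.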